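Let me look at what is drawn. `CC/[CH:9]=[N+:2](/C)[O-:1]` has an ethyl group on C9 and a methyl group on N2. N2 carries the positive formal charge and O1 the negative one. C9 and N2 share a double bond. `CO/[CH:3]=[CH:8]/C#N` has a methoxy group on C3 and a cyano group on C8. C3 and C8 share a double bond as well. Each of these two carbons also holds one hydrogen.

Now the whole change, side by side: `CC/[CH:9]=[N+:2](/C)[O-:1].CO/[CH:3]=[CH:8]/C#N>>CC[C@H:9]1[N:2](C)[O:1][C@@H:3](OC)[C@@H:8]1C#N`.

As drawn, from left to right, this step is a 1,3-dipolar cycloaddition of a nitrone to an alkene.

I read the bonds off the two sides. Two bonds form: C9-C8 and O1-C3. C9-N2 drops to a single bond. C8-C3 drops to a single bond. The product is a ring of five atoms, in the sequence C9, N2, O1, C3, C8. C3 now holds two oxygens, O1 and the methoxy oxygen. C8 holds the cyano group and stands next to C9, which keeps its ethyl group. N2 keeps its methyl group, and the formal charges are gone. As drawn, C9, C3 and C8 are stereocentres. That is my map of the drawing. The path I follow is the endo one, with the cyano group as the reference group.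

Now I fix my terms. The setting, unless another is named: electronic energy, B3LYP-D3(BJ)/def2-SVP, the gas phase, with a barrier measured from the complex of the two partners. By bond order is meant the Wiberg bond order in the IAO basis.

I walk from the reactant end. I watch the pair C9 and C8, and the pair O1 and C3. The point at 26% of the stretch of the path in which the bonds change has an electronic energy at B3LYP-D3(BJ)/def2-SVP in the gas phase of 11.8 kcal/mol above the complex of the two partners, with 2.46 Å for C9-C8 (bond order 0.13), 2.23 Å for O1-C3 (0.18).

How high is the transition state? The calculation finds a barrier that comes to 16.0 kcal/mol above the complex of the two partners, in electronic energy at B3LYP-D3(BJ)/def2-SVP in the gas phase. Beside it stands a barrier that comes to 17.9 kcal/mol above the complex of the two partners, in electronic energy at ωB97M-V/def2-TZVP//B3LYP-D3(BJ)/def2-SVP in the gas phase.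

Where on the way does it lie? 48% of the stretch of the path in which the bonds change lies before the transition state.

How far have the two forming bonds come there? The two forming bonds have made 39% of their change in bond order at the transition state, on average: by that measure (under 40% early, over 60% late) it is early; where it lies on the way, in per cent of the stretch, is another measure.

And which of them has come further, O1-C3 or C9-C8? At the transition state, O1-C3 and C9-C8 are about equally far along.

Do C9-C8 and O1-C3 change together, or one after the other? Along the path C9-C8 and O1-C3 change together.

I check each bond on its own. C9-C8 reaches half of its change at 56% of the stretch of the path in which the bonds change, and O1-C3 reaches half of its change at 57% of that stretch. Along the path the bonds change in one stage.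

I go on along the path and take C9-C8 and O1-C3 again. The point at 98% of the stretch of the path in which the bonds change has an electronic energy at B3LYP-D3(BJ)/def2-SVP in the gas phase of 10.9 kcal/mol below the complex of the two partners, with 1.61 Å for C9-C8 (bond order 0.91), 1.48 Å for O1-C3 (0.89).

The path goes on beyond the point at 98% of that stretch: the energy there is still 4.2 kcal/mol above the minimum at the product end of the path.

The calculation gives a -15.1 kcal/mol reaction energy between the minima at the two ends of the path, in electronic energy at B3LYP-D3(BJ)/def2-SVP in the gas phase.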